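A forecaster working blind had the structures, the bonds that change, the level, the medium and the question before it, and it had no energy, no distance and no other number of the calculation. The reaction as drawn is `CO[Si:4]C.C[SiH3:7]>>CO[Si@H:4](C)[SiH2:7]C`. As drawn, from left to right, this step is an insertion of a silylene into the Si-H bond of a hydrosilane. Partner A is `CO[Si:4]C`, which bears Si4, and partner B is `C[SiH3:7]`, which bears H7 and Si7. In the drawing of partner A, Si4 is bonded to two atoms, the oxygen of a methoxy group and the carbon of a methyl group. In partner B, Si7 carries a methyl group and three hydrogens, and H7 is one of those hydrogens. In the product, Si4 carries the methoxy group, the methyl group, the former H7 and Si7, while Si7 keeps its methyl group and two hydrogens. Two bonds form and one breaks: Si4-Si7 forms, Si4-H7 forms and Si7-H7 breaks.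

The forecaster pictured Si4 as a divalent center with a filled lone pair and an empty p orbital. The empty orbital should accept electron density from the Si7-H7 bond through H7, and the lone pair should begin to donate toward Si7. The forecaster reasoned that the oxygen lone pair of the methoxy group would donate into the empty orbital, and that this would blunt the electrophilicity of Si4. The forecaster judged that this donation would raise the barrier. The forecaster reasoned that two molecules combining into one would lose entropy, and that this loss would add to the free-energy barrier beyond the electronic one. The forecaster inferred one figure for that barrier. The forecaster concluded that the transition state would be early, dominated by the electrophilic approach. H7 should be only partly transferred, with Si4-H7 stretched beyond its final length. Si4-Si7 should still be distant from a normal silicon-silicon bond. The whole geometry should sit closer to the reactants than to the product. The forecaster inferred one figure for each of these two distances.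

The calculation supplies the rest. Unless something else is named, an energy here is a free energy (harmonic, 1 M) at ωB97M-V/def2-TZVP on geometries from B3LYP-D3(BJ)/def2-SVP in the gas phase, and a barrier is counted from the separated molecules. The frontier orbitals come next. Partner A has the HOMO of partner A at -5.9 eV at B3LYP-D3(BJ)/def2-SVP and the LUMO of partner A at -1.6 eV at B3LYP-D3(BJ)/def2-SVP. Partner B has the HOMO of partner B at -8.9 eV at B3LYP-D3(BJ)/def2-SVP and the LUMO of partner B at 1.0 eV at B3LYP-D3(BJ)/def2-SVP. Across the two partners, the gap from the HOMO of partner B to the LUMO of partner A at B3LYP-D3(BJ)/def2-SVP, 7.3 eV, is larger than the gap from the HOMO of partner A to the LUMO of partner B at B3LYP-D3(BJ)/def2-SVP, 6.9 eV.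

The electronic climb can be split into the distortion of each partner and the interaction between them. The electronic distortion energy of partner B at B3LYP-D3(BJ)/def2-SVP in the gas phase, 22.3 kcal/mol, is larger than that of partner A, 2.4 kcal/mol. Between the partners the calculation finds an electronic interaction energy of -14.4 kcal/mol between the two distorted partners at the transition state at B3LYP-D3(BJ)/def2-SVP in the gas phase. The 2.4 kcal/mol of electronic energy to distort partner A, the 22.3 kcal/mol of electronic energy to distort partner B and the electronic interaction energy of -14.4 kcal/mol between them add up to the barrier of 10.3 kcal/mol in electronic energy above the separated molecules at B3LYP-D3(BJ)/def2-SVP in the gas phase. In free energy, the step has a barrier in free energy (harmonic, 1 M) above the separated molecules at ωB97M-V/def2-TZVP//B3LYP-D3(BJ)/def2-SVP in the gas phase that comes to 20.1 kcal/mol. The blind forecast of 14.0 kcal/mol for the barrier in free energy (harmonic, 1 M) above the separated molecules at ωB97M-V/def2-TZVP//B3LYP-D3(BJ)/def2-SVP in the gas phase was 6.1 kcal/mol too low. Across the whole step the calculation has a reaction energy in free energy (harmonic, 1 M) between the separate, relaxed molecules of the two sides at ωB97M-V/def2-TZVP//B3LYP-D3(BJ)/def2-SVP in the gas phase that comes to -27.0 kcal/mol.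

The geometry along the way is the next question. The path runs in one stage. The new silicon-silicon bond ends with an Si4-Si7 distance of 2.36 Å at the product end of the path. On the way there the calculation has an Si4-Si7 distance of 2.41 Å at the transition state. The forecast of 2.85 Å for Si4-Si7 was 0.44 Å too long. The new bond from Si4 to the hydrogen ends with an Si4-H7 distance of 1.50 Å at the product end of the path. On the way there the optimised structure has an Si4-H7 distance of 1.74 Å at the transition state. The forecast of 1.75 Å for Si4-H7 was 0.01 Å too long, which counts as a hit. The breaking bond starts from an Si7-H7 distance of 1.50 Å at the reactant end of the path and reaches an Si7-H7 distance of 1.73 Å at the transition state. Si4-H7 at the transition state, 1.74 Å, and Si7-H7, 1.73 Å, are about the same.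

Distances give one view of the three bonds, and the electrons give another. Charges are IAO charges and bond orders are Wiberg bond orders in the IAO basis, at B3LYP-D3(BJ)/def2-SVP. The calculation starts from Si4 with a charge of 0.60 e at the reactant end of the path, Si7 with a charge of 0.65 e and H7 with a charge of -0.13 e. Next come Si4 with a charge of 0.61 e at the transition state, Si7 with a charge of 0.64 e and H7 with a charge of -0.10 e. Between the partners it records a net charge of -0.02 e on partner A at the transition state and a net charge of 0.02 e on partner B at the transition state.

The bonds themselves carry a bond order of 0.64 for Si4-Si7 at the transition state, a bond order of 0.53 for Si4-H7 and a bond order of 0.39 for Si7-H7. Si4-Si7 has covered 69% of the way to its product bond order. Si4-H7 has covered 58% of the way to its product bond order. Si7-H7 has covered 58% of the way to its product bond order. The three forming and breaking bonds have made 61% of their change in bond order on average. The blind forecast that the transition state would be early does not hold: the saddle point is late.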